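Which atoms make up the ring in which the bonds change? The step is drawn as `[H]/N=C\[C:2](=N\[H])[CH2:7]C.[NH3:8]>>C[CH3:7].[H]/N=C\[C:2](=N\[H])[NH2:8]`.

The bonds that change in this step: a carbon-hydrogen bond forms, a carbon-nitrogen bond forms, a carbon-carbon bond breaks and a hydrogen-nitrogen bond breaks; the members of its class, steps that start from two molecules, drawn from a public data set and recomputed here, share this pattern. For the class it counts which bonds change and which of them share an atom, nothing else in the molecules; no member has more than 10 non-hydrogen atoms.

At the saddle point the reacting atoms form a ring of four atoms, in the order C2, C7, H8, N8. Two sides of that ring are bonds of the separate molecules: C7-C2 breaks and H8-N8 breaks. The other two sides join one molecule to the other: C7-H8 forms and C2-N8 forms.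

What sits at these atoms in the two molecules? The larger molecule is butane-1,2-diimine, and neither molecule carries a formal charge. Its C2 is an imine carbon, doubly bonded to a nitrogen that bears one hydrogen. The other neighbours of C2 are the carbon of a second imine group and C7. C7 is the methylene carbon of the ethyl group, with two hydrogens and a methyl group on it. The smaller molecule is ammonia, in which N8 bears three hydrogens, H8 among them.

What is new in the products? C7 now bears the former H8 as its third hydrogen, and with its methyl group it makes up ethane. C2 now bears N8 as an amino group with two hydrogens, in the place of the ethyl group.

Both barriers count from the separated molecules, at B3LYP-D3(BJ)/def2-SVP, with geometries and harmonic frequencies of that level, as ideal gases at 298.15 K and 1 atm each; in this class two molecules meet at the saddle point. From electronic to Gibbs free energy a barrier adds three changes: zero-point energy, thermal enthalpy, and entropy times minus the temperature. The electronic barrier of this step, 76.2 kcal/mol, becomes 84.2 kcal/mol in free energy: the correction amounts to +8.0 kcal/mol. The entropy term alone comes to +10.7 kcal/mol: at the saddle point two molecules move as one unit, and free motion has turned into vibration. 88 steps counted for the class: a median correction of +9.7 kcal/mol, four in five between +8.3 kcal/mol and +11.2 kcal/mol; this step's correction lies under that range. With 9.7 kcal/mol added, the electronic barrier met the barrier in free energy within 1.5 kcal/mol in at least four of five counted steps; the same serves for a further step of the class. Here: 85.9 kcal/mol by the sum, 84.2 kcal/mol by the calculation: 1.7 kcal/mol apart, outside the margin.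

How often such an estimate holds was counted on some computed cases of the class; for further cases it may hold less often.

B3LYP-D3(BJ)/def2-SVP puts this step's electronic barrier too low: on the same geometries ωB97M-V/def2-TZVP gives 84.8 kcal/mol.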